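`c1coc([C:3]([CH:4]=[CH2:2])=[O:9])c1.C1C[CH:6]=[CH:1]O1`

Take the ring of six reacting atoms at the saddle point, O9, C3, C4, C2, C6 and C1, and keep your eye on it through this reaction: `c1coc([C:3]([CH:4]=[CH2:2])=[O:9])c1.C1C[CH:6]=[CH:1]O1>>c1coc([C:3]2=[CH:4][CH2:2][C@@H:6]3CCO[C@@H:1]3[O:9]2)c1`. As drawn, from left to right, this step is a hetero-Diels-Alder reaction of a heterodiene with an alkene.

What are the two molecules? On the left you have `[CH2:2]=[CH:4][C:3](=[O:9])c1ccco1`, a vinyl ketone. Its carbonyl carbon is C3, its carbonyl oxygen is O9, and C3 is bonded to C4, which carries the terminal methylene carbon C2. So the heterodiene is the chain O9, C3, C4, C2, with oxygen at one end and carbon at the other. The other molecule is `[CH:6]1=[CH:1]OCC1`, a dihydrofuran, and this is the alkene: its double bond joins C6 and C1.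

What sits at the reacting atoms? On the heterodiene, C3 bears a furan ring, attached through the ring carbon next to the furan oxygen. C4 bears one hydrogen, and C2 bears two hydrogens. On the alkene, C1 bears the ring oxygen directly, and C6 bears a ring methylene group. Each of these two carbons also carries one hydrogen. You can see, then, that the two ends of the alkene differ.

Which bonds form? Pair the ends: C2 meets C6, and O9 meets C1. C2-C6 forms, and O9-C1 forms. That makes two bonds forming, and as drawn none breaks. What happens to the rest of the ring? C4-C3 rises to a double bond. C2-C4 drops to a single bond, C3-O9 drops to a single bond, and C6-C1 drops to a single bond. The shape of the transition state is endo.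

Where does that leave you? In the product, `[CH:4]1=[C:3](c2ccco2)[O:9][C@H:1]2OCC[C@H:6]2[CH2:2]1`, C3 still carries the furan ring, and it is now bonded to O9 and double-bonded to C4. C1 is bonded to two oxygens, O9 and the oxygen of the former dihydrofuran. The five-membered ring of the alkene stays, and it shares C6-C1 with the new ring. C6 and C1 are stereocentres in the product as drawn.

Counted from the complex of the two partners, the energies are electronic, at B3LYP-D3(BJ)/def2-SVP in the gas phase; how far a bond has come is measured by the share made of its change in Wiberg bond order from end to end of the path. This step's barrier is 17.7 kcal/mol and its reaction energy -27.1 kcal/mol. The saddle point has C2-C6 at 1.98 Å (bond order 0.50) and O9-C1 at 2.38 Å (bond order 0.17). 34%: so far, on the mean, the two forming bonds have come at the saddle point; over 165 steps of the class, computed alike, the median is 35%, and the middle eight tenths run from 28% to 42%: this step lies inside that span. Halved at the median of their reaction energies, -29.0 kcal/mol, these steps show a median of 30% at the saddle points of the more downhill half and of 39% in the other half: in this class the bonds have come less far at the saddle points of the more downhill steps; this step is of the less downhill half. Three classes computed alike, in the order of their median reaction energies, each with that median and with the median of how far the bonds have come at its saddle points: a diimide reduction of an alkene, 222 steps: -71.4 kcal/mol, 21%; this step's class, 165 steps: -29.0 kcal/mol, 35%; an ester pyrolysis (syn elimination of an acid from a carboxylic or carbonic ester), 54 steps: +9.6 kcal/mol, 53%. Over the steps of this step's class the bond in C2-C6's place is the further along at the saddle point in 63 of every 100, the one in O9-C1's place in 0; in 37 the two are level or no call can be made; in this step C2-C6 is the further along. On a next step of this step's class allow for 7 points to either side of the class's median: eight of ten or more of its steps lie within that; less far the more downhill that next step is.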